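Take `CS/[CH:2]=[CH:9]/[CH:5]=[CH2:7].Clc1ccccc1[CH:8]=[O:6]>>CS[C@H:2]1[CH:9]=[CH:5][CH2:7][C@H:8](c2ccccc2Cl)[O:6]1`: the forecaster thought of the methylthio group on C2 as a lone-pair donor into the diene. As drawn, from left to right, this step is a hetero-Diels-Alder reaction of a diene with a heterodienophile. Partner A is `[CH2:7]=[CH:5]/[CH:9]=[CH:2]/SC`, which bears C2, C5, C7 and C9, and partner B is `[O:6]=[CH:8]c1ccccc1Cl`, which bears O6 and C8.

Let us read the drawing on the board before anything else. Two bonds form, C7-C8 and C2-O6, and the product has a ring of six atoms. C5-C9 rises to a double bond. C7-C5 and C9-C2 each drop to a single bond, and so does the carbon-oxygen double bond C8-O6. In the product, C2 carries the sulfur and O6, while C8 carries the chlorinated ring and O6.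

Back to the forecaster's line of thought. The forecaster reasoned that the donor would raise the electron density most at the far terminus C7. It reasoned that the ortho-chloro aryl group would make the aldehyde carbon C8 the electrophilic end of partner B. The forecaster expected C7 to pair with C8. It expected O6 to close onto C2, and it reasoned that the sulfur should stabilise the developing centre there. The forecaster expected C7-C8 to be well along at the transition state. It expected C2-O6 to stay long at that point.

The height of the barrier was a matter of two opposing pulls. The forecaster judged that an uncatalysed aldehyde should face a harder climb than a strongly polarised carbon pair. It reasoned that the donor sulfur and the electron-poor aryl aldehyde should help. The forecaster inferred a figure for the barrier from that balance. The forecaster reasoned that the forming ring would already be substantially organised. It concluded that the transition state should be central.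

We leave those thoughts on the left of the board and turn to the calculation, starting at the saddle point, which has a single imaginary frequency of 570i cm-1. We take the carbon-carbon contact to begin with, and the optimised structure has a C7-C8 distance of 1.98 Å at the transition state. The forecast of 2.10 Å for C7-C8 is 0.12 Å longer than the calculated value and counts as a hit. At the carbon-oxygen contact the saddle point shows a C2-O6 distance of 2.09 Å. The forecast of 2.50 Å for C2-O6 is 0.41 Å longer than the calculated value. For comparison, the finished ring has a C7-C8 distance of 1.54 Å at the product end of the path and a C2-O6 distance of 1.40 Å.

Distances alone leave open how far each bond has travelled, and for that we need a common yardstick. Bond orders are Wiberg bond orders in the IAO basis and charges are IAO charges, at B3LYP-D3(BJ)/def2-SVP. The saddle point carries a bond order of 0.52 for C7-C8 at the transition state and a bond order of 0.31 for C2-O6. Inside partner A we find a bond order of 1.48 for C5-C9, a bond order of 1.35 for C7-C5 and a bond order of 1.36 for C9-C2. Partner B shows a bond order of 1.38 for C8-O6. C7-C8 has made 53% of its change in bond order, and C2-O6 has made 32% of its change in bond order. On average the two forming bonds stand at 42% of their change in bond order. The blind forecast that the transition state would be central holds: this is a central transition state. Of the stretching of the two forming bonds in the imaginary mode, C7-C8 makes up 78%.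

Next we ask how the charge is shared between the two molecules. Partner A has given up 0.30 e of charge at the transition state, and partner B has taken up 0.30 e of charge at the transition state.

That leaves the energies, which we have kept for the end of the board. Unless something else is named, barriers are counted from the separated molecules and given in electronic energy, in the gas phase, at ωB97M-V/def2-TZVP//B3LYP-D3(BJ)/def2-SVP. This step's numbers are for its exo transition state. For the whole step the calculation has a reaction energy of -29.1 kcal/mol in electronic energy between the separate, relaxed molecules of the two sides at ωB97M-V/def2-TZVP//B3LYP-D3(BJ)/def2-SVP in the gas phase. We try one continuum medium as well. Going from the gas phase to the SMD (solvation model based on density) continuum model of acetonitrile at B3LYP-D3(BJ)/def2-SVP, in electronic energy, moves the barrier, counted from the separated molecules, by 0.8 kcal/mol: the two values count as about the same. Now the climb itself, across the methods. Keeping the structures of the saddle point and of the minima on both sides as B3LYP-D3(BJ)/def2-SVP gave them, the barrier in electronic energy above the separated molecules in the gas phase is 16.0 kcal/mol at B3LYP-D3(BJ)/def2-SVP, 19.0 kcal/mol at M06-2X/6-311+G(d,p), 20.9 kcal/mol at M06-2X/def2-TZVP, 13.6 kcal/mol at PBE0-D3(BJ)/def2-SVP and 20.3 kcal/mol at ωB97M-V/def2-TZVP. The blind forecast of 23.0 kcal/mol for the barrier in electronic energy above the separated molecules at ωB97M-V/def2-TZVP//B3LYP-D3(BJ)/def2-SVP in the gas phase lies 2.7 kcal/mol over the calculated value.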